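`Brc1cc[n:9][c:4]([N:3]=[N+:1]=[N-:5])c1`

One bond has to be made here, N9-N5, and none has to be broken outright, as the drawn change shows: `Brc1cc[n:9][c:4]([N:3]=[N+:1]=[N-:5])c1>>Brc1cc[n:9]2[n:5][n:1][n:3][c:4]2c1`. As someone who makes compounds like this, I start by walking along the atoms. On the left stands a pyridine ring with two substituents. C4 is the ring carbon next to the ring nitrogen N9, and it bears the azide group, a chain of three nitrogens running N3, N1, N5. N3 is the one attached to C4, N1 is the middle one with the formal plus charge, and N5 is the end one with the formal minus charge. The bromine stands on the ring carbon across from N9, and its bond to carbon stays as drawn.

Now count along the chain: N9, C4, N3, N1, N5. That makes five atoms, so joining the two ends closes a five-membered ring. The structure on the right is exactly that: a tetrazole ring fused to the pyridine ring, the two rings sharing N9 and C4. Nothing is added and nothing leaves, and the azide and the fused product have the same atoms. N9 ends up bonded to its two ring neighbours and to N5.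

The rest of the chain has to adjust as well. N1-N5 is drawn as a double bond in the azide and loses double-bond character in the new ring. C4-N3 is drawn as a single bond in the azide and gains double-bond character in the product. The step runs straight from the azide to the fused ring. How high is the pass between these two structures?

Energies are electronic, at B3LYP-D3(BJ)/def2-SVP; the barrier is counted from the minimum at the reactant end of the path; each number in a solvent rests on single points at the gas-phase geometries and is set against the gas phase; 0.5 kcal/mol or less counts as about the same. For this ring closure the calculation finds a barrier of 21.1 kcal/mol in the gas phase. With the conductor-like model, acetonitrile lowers the barrier by 1.4 kcal/mol; toluene lowers it by 0.7 kcal/mol. With SMD, acetonitrile lowers the barrier by 2.2 kcal/mol; toluene lowers it by 1.4 kcal/mol. The two continuum models part most for acetonitrile: SMD gives a barrier 0.8 kcal/mol lower than the conductor-like model. The charges are IAO charges. The labelled atoms are N9, the pyridine nitrogen, C4, the ring carbon bearing the azide, and N3, N1 and N5, the three azide nitrogens; at them N9-N5 forms, C4-N3 gains double-bond character, and N1-N5 loses double-bond character. Signs aside, the labelled atoms bear 0.38 e less charge at the transition state than at the reactant end of the path. In every 100 steps computed alike whose labelled atoms bear over 0.10 e less charge, signs aside, at the transition state, acetonitrile in the conductor-like model lowers the barrier in 31, raises it in 34 and leaves it about the same in 35: this step belongs to the 31 with the lower barrier; in SMD acetonitrile lowers this step's barrier.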